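`O=C1CC[N+:3](=[CH2:1])[N-:7]1.C/[CH:5]=[CH:6]/C=O>>C[C@H:5]1[N:7]2C(=O)CC[N:3]2[CH2:1][C@@H:6]1C=O`

`O=C1CC[N+:3](=[CH2:1])[N-:7]1.C/[CH:6]=[CH:5]/C>>C[C@H:6]1[CH2:1][N:3]2CCC(=O)[N:7]2[C@@H:5]1C`

As drawn, from left to right, either reaction is a 1,3-dipolar cycloaddition of an azomethine imine to an alkene.

Both reactions share one azomethine imine, a five-membered ring built from two adjacent nitrogen atoms, a carbonyl group and two methylene groups. In this molecule N3 carries the positive formal charge and a double bond to the exocyclic methylene carbon C1, while N7, its ring neighbour, carries the negative formal charge and is bonded to the carbonyl carbon. The two alkene partners also have features in common: a trans double bond between C6 and C5, and a methyl group on C5. In each reaction two bonds form, C1-C6 and N7-C5; C1-N3 drops to a single bond, and C6-C5 drops to a single bond. The one group that differs stands on C6: a formyl group in the formyl member, a methyl group in the methyl member. That carbon is itself a reacting atom, one end of a new bond. Each product is a bicycle of two five-membered rings sharing one nitrogen-nitrogen bond, and the original ring keeps its carbonyl group. In both products N3 and N7 are neutral, C5 bears the methyl group, and C6 bears the formyl group of the formyl member or the methyl group of the methyl member.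

All barriers here are electronic energies from one level, B3LYP-D3(BJ)/def2-SVP; two barriers that lie 1.0 kcal/mol or less apart count as too close to call; a barrier means, for both members, the height above the separated molecules; no structure is optimised anew in the solvent model: the geometries are the gas-phase ones. Where a member can go endo or exo, its exo transition state is the one taken; the endo paths are not compared here.

The barriers in the gas phase are 3.4 kcal/mol for the formyl member and 6.9 kcal/mol for the methyl member; the formyl member's is the lower by 3.5 kcal/mol.

In a conductor-like polarizable continuum model of toluene, the formyl member has a barrier of 5.9 kcal/mol and the methyl member one of 9.0 kcal/mol; between the two lies a gap of 3.1 kcal/mol, the formyl member being the lower.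

Set against the gas phase, the conductor-like model of toluene moves the formyl member's barrier by +2.5 kcal/mol and the methyl member's by +2.1 kcal/mol; with its sign, as the methyl member's barrier less the formyl member's, the gap reads +3.5 kcal/mol and then +3.1 kcal/mol: a move of 0.4 kcal/mol.

For the 105 pairs counted in this class, which 134 reactions make up, the same change of medium moves a barrier by 2.2 kcal/mol in the median and a pair's gap by 0.4 kcal/mol, sizes without sign; eight of ten gaps move by 0.7 kcal/mol or less; of the 79 pairs with a called gap in the gas phase the order is the same in the conductor-like model of toluene for 76, the other way round for none and too close to call for 3; this pair is one of those counted.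

With a further pair of the class in view, what the gap is in the gas phase serves as the estimate in the conductor-like model of toluene, and eight of ten stay within 0.7 kcal/mol of that; a barrier by itself moves by 2.2 kcal/mol in the median, at least twice as far as a gap (0.4 kcal/mol); what is counted is what the change of medium does to a pair's gap, not the error of the continuum model.

Worked on this pair: a move of 0.4 kcal/mol, within the allowance of 0.7 kcal/mol; the order of the two holds, with the formyl member the lower in the gas phase as in the conductor-like model of toluene.

How often such an estimate holds was counted on some computed cases of the class; for further cases it may hold less often.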